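How high is the barrier of the step `FC(F)[C:1]#[N+:8][S-:4].CC[C:9]#[C:2]C(=O)OC>>CC[c:9]1[c:1](C(F)F)[n:8][s:4][c:2]1C(=O)OC`, and where does it stand among the steps of its class?

On the left, C1 carries a difluoromethyl group, a carbon with one hydrogen and two fluorines, and is joined by a triple bond to N8, which is in turn bonded to S4. N8 bears a formal positive charge and S4 a formal negative charge, and S4 has no other neighbour. In the second molecule, C9 and C2 are the two ends of a carbon-carbon triple bond. C9 carries an ethyl group, bonded through its methylene end, and C2 carries a methyl ester group, bonded through its carbonyl carbon. Neither alkyne carbon bears a hydrogen.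

The step drawn here, read from left to right, is a 1,3-dipolar cycloaddition of a nitrile sulfide to an alkyne.

The chain C1, N8, S4 has two ends, and each end takes one alkyne carbon. Two bonds form, C1-C9 and S4-C2, so the carbon end of the chain joins the ethyl-bearing carbon and the sulfur end joins the ester-bearing carbon. No bond breaks as drawn. C1-N8 and C9-C2, each drawn triple on the left, are triple no longer on the right. The product has a new five-membered ring of C1, N8, S4, C2 and C9, with its nitrogen and sulfur side by side, and the formal charges on N8 and S4 are gone. C1 now bears the difluoromethyl group and C9, while C2 bears the ester group and S4.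

Barriers from the separated molecules, in electronic energy, in the gas phase, on geometries optimised at B3LYP-D3(BJ)/def2-SVP. The barrier of this step: 10.6 kcal/mol at B3LYP/def2-SVP; 2.4 kcal/mol at B3LYP-D3(BJ)/def2-SVP; the move, -8.2 kcal/mol. Its class, 298 steps computed alike, has a median of -8.1 kcal/mol for that change, with eight of ten from -10.0 kcal/mol to -6.1 kcal/mol: this step lies inside that span. A next step of this class computed alike: its barrier at B3LYP/def2-SVP plus the class's median, give or take 2.0 kcal/mol, is what to expect at B3LYP-D3(BJ)/def2-SVP: it held in eight of ten or more of these steps. On this step itself 10.6 kcal/mol with the median added gives 2.5 kcal/mol, 0.1 kcal/mol from the 2.4 kcal/mol at B3LYP-D3(BJ)/def2-SVP: within that allowance.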